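`CC(=O)O/[C:2]([CH:6]=[CH2:4])=[CH:1]/[C:3](C)=[C:5]=O`

C5-C4 is the one bond that has to be made in `CC(=O)O/[C:2]([CH:6]=[CH2:4])=[CH:1]/[C:3](C)=[C:5]=O>>CC(=O)O[C:2]1=[CH:6][CH2:4][C:5](=O)[C:3](C)=[CH:1]1`. The step drawn here, read from left to right, is a six-electron ring closure of a dienylketene to a cyclohexa-2,4-dienone. The left side is an open chain of six carbons. At one end, C4 is a terminal methylene carbon joined by a double bond to C6, and C6 is joined by a single bond to C2. C2 bears an acetoxy group through its ester oxygen and is joined by a double bond to C1, a carbon with one hydrogen. C1 is joined by a single bond to C3, which bears a methyl group. At the other end, C5 is the central carbon of the ketene, with double bonds to C3 and to its oxygen. The right side is a six-membered ring ketone built from those same six carbons, with C5 as the carbonyl carbon and C4 as a ring methylene carbon between C5 and C6. The new bond C5-C4 closes this ring. C6-C4 drops to a single bond, and C2-C6 rises to a double bond. C1-C2 drops to a single bond, and C3-C1 rises to a double bond. C5-C3 drops to a single bond. Electronic energies in the gas phase are used throughout; by reaction energy is meant the difference between the reactant and the product, each at its lowest located minimum; one set of geometries, optimised at B3LYP-D3(BJ)/def2-SVP, serves both levels. The reaction energy of this step is -31.5 kcal/mol at B3LYP-D3(BJ)/def2-SVP, -27.3 kcal/mol at B3LYP-D3(BJ)/def2-TZVP, a shift of +4.2 kcal/mol. For this class (127 counted steps), shifts run from +2.5 kcal/mol to +4.2 kcal/mol in eight cases of ten, with a median of +3.3 kcal/mol; this step is among those counted and lies at the upper end of that span. On a further step of the class, add 3.3 kcal/mol to its reaction energy at B3LYP-D3(BJ)/def2-SVP to estimate the one at B3LYP-D3(BJ)/def2-TZVP; the margin is 0.9 kcal/mol, that span's farthest reach from its median; it is the shift's spread that the margin measures: how near either level comes to the true value is another matter. This step by the rule: -31.5 kcal/mol plus 3.3 kcal/mol comes to -28.2 kcal/mol; the value computed at B3LYP-D3(BJ)/def2-TZVP is -27.3 kcal/mol, 0.9 kcal/mol away, inside the margin.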